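In `Clc1ccccc1[C:2]#[N+:8][O-:7].C1CC1[C:6]#[CH:4]>>Clc1ccccc1-[c:2]1[n:8][o:7][c:6](C2CC2)[cH:4]1` the bonds to be made are C2-C4 and O7-C6, and the drawing marks none as broken outright. C2 carries the chlorinated benzene ring and is bonded to N8, which is bonded to O7. C6 carries the cyclopropyl group, and C4 carries a hydrogen. In the product C2, N8, O7, C6 and C4 make up a ring of five atoms. As drawn, from left to right, this step is a 1,3-dipolar cycloaddition of a nitrile oxide to an alkyne.

The saddle point and the minima on both sides were optimised at B3LYP-D3(BJ)/def2-SVP. At the saddle point the reacting atoms form a ring of five atoms. Every other level named below is a single point on those geometries. A careful reader has to ask what any quoted barrier for this step is worth. How high is it at the level of the geometry? What do the other levels give on those structures? And how far does each stand from the starting figure?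

What follows is electronic energy at B3LYP-D3(BJ)/def2-SVP in the gas phase, with each barrier counted from the separated molecules, wherever nothing else is named. For the first question, the calculation finds a 10.9 kcal/mol barrier at B3LYP-D3(BJ)/def2-SVP in the gas phase, in electronic energy, above the separated molecules. What happens with the same functional and the other basis set? That single point brings a 13.2 kcal/mol barrier at B3LYP-D3(BJ)/def2-TZVP//B3LYP-D3(BJ)/def2-SVP in the gas phase, in electronic energy, above the separated molecules. The next functional, on the first basis set, brings an 11.2 kcal/mol barrier at PBE0-D3(BJ)/def2-SVP//B3LYP-D3(BJ)/def2-SVP in the gas phase, in electronic energy, above the separated molecules. On the second basis set it brings a 12.9 kcal/mol barrier at PBE0-D3(BJ)/def2-TZVP//B3LYP-D3(BJ)/def2-SVP in the gas phase, in electronic energy, above the separated molecules. Two further levels remain to be checked. One of them yields a 14.4 kcal/mol barrier at M06-2X/6-31G(d)//B3LYP-D3(BJ)/def2-SVP in the gas phase, in electronic energy, above the separated molecules. The other yields a 16.1 kcal/mol barrier at ωB97X-D/6-311+G(d,p)//B3LYP-D3(BJ)/def2-SVP in the gas phase, in electronic energy, above the separated molecules.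

What about the other end of the step, the product against the reactants? The starting value is a -82.1 kcal/mol reaction energy at B3LYP-D3(BJ)/def2-SVP in the gas phase, in electronic energy, between the separate, relaxed molecules of the two sides, and its partner with the other basis set is a -75.4 kcal/mol reaction energy at B3LYP-D3(BJ)/def2-TZVP//B3LYP-D3(BJ)/def2-SVP in the gas phase, in electronic energy, between the separate, relaxed molecules of the two sides. Next stand a -89.9 kcal/mol reaction energy at PBE0-D3(BJ)/def2-SVP//B3LYP-D3(BJ)/def2-SVP in the gas phase, in electronic energy, between the separate, relaxed molecules of the two sides and a -85.0 kcal/mol reaction energy at PBE0-D3(BJ)/def2-TZVP//B3LYP-D3(BJ)/def2-SVP in the gas phase, in electronic energy, between the separate, relaxed molecules of the two sides. The remaining two values are a -89.7 kcal/mol reaction energy at M06-2X/6-31G(d)//B3LYP-D3(BJ)/def2-SVP in the gas phase, in electronic energy, between the separate, relaxed molecules of the two sides and a -82.6 kcal/mol reaction energy at ωB97X-D/6-311+G(d,p)//B3LYP-D3(BJ)/def2-SVP in the gas phase, in electronic energy, between the separate, relaxed molecules of the two sides.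

That leaves the third question, and the levels are taken in the same order. With the basis set alone changed, going from B3LYP-D3(BJ)/def2-SVP to B3LYP-D3(BJ)/def2-TZVP//B3LYP-D3(BJ)/def2-SVP, in electronic energy in the gas phase, raises the barrier, counted from the separated molecules, by 2.3 kcal/mol. For the next functional on the first basis set, going from B3LYP-D3(BJ)/def2-SVP to PBE0-D3(BJ)/def2-SVP//B3LYP-D3(BJ)/def2-SVP, in electronic energy in the gas phase, moves the barrier, counted from the separated molecules, by 0.3 kcal/mol: the two values count as about the same. On the second basis set, going from B3LYP-D3(BJ)/def2-SVP to PBE0-D3(BJ)/def2-TZVP//B3LYP-D3(BJ)/def2-SVP, in electronic energy in the gas phase, raises the barrier, counted from the separated molecules, by 2.0 kcal/mol. Of the remaining two, going from B3LYP-D3(BJ)/def2-SVP to M06-2X/6-31G(d)//B3LYP-D3(BJ)/def2-SVP, in electronic energy in the gas phase, raises the barrier, counted from the separated molecules, by 3.5 kcal/mol. Lastly, going from B3LYP-D3(BJ)/def2-SVP to ωB97X-D/6-311+G(d,p)//B3LYP-D3(BJ)/def2-SVP, in electronic energy in the gas phase, raises the barrier, counted from the separated molecules, by 5.2 kcal/mol.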